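Exam question: in `[N-:7]=[N+:9]=[O:8].COC(=O)C[C:5]#[CH:2]>>COC(=O)C[c:5]1[o:8][n:9][n:7][cH:2]1`, what does each molecule bring to the step, and which bonds are new on the product side?

Among the reacting atoms of the alkyne, C5 carries a methylene group, which in turn carries a methyl ester group, and C2 carries one hydrogen. In the other molecule, the reacting atoms O8 and N7 are the two ends of a chain, each bonded only to the central atom N9. N7 bears the formal negative charge and N9 the formal positive charge. The step drawn here, read from left to right, is a 1,3-dipolar cycloaddition of nitrous oxide to an alkyne.

The left side holds two molecules: nitrous oxide, `[N-:7]=[N+:9]=[O:8]`, a chain of three atoms, and the alkyne `[CH:2]#[C:5]CC(=O)OC`, whose triple bond stands at the end of its carbon chain. The right side holds one molecule, the oxadiazole `COC(=O)C[c:5]1[cH:2][n:7][n:9][o:8]1`, with a five-membered ring running through O8, N9, N7, C2 and C5. Two bonds form: O8-C5 and N7-C2. No bond between two atoms breaks: the triple bond C5-C2 and the double bonds O8-N9 and N9-N7 are drawn in the product as bonds of the ring. The product as drawn carries no formal charges.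

By reaction energy is meant the difference between the separate, relaxed molecules of the two sides; electronic energies in the gas phase are used throughout; the geometries come from B3LYP-D3(BJ)/def2-SVP and stay the same at both levels. The reaction energy of this step is -44.6 kcal/mol at M06-2X/def2-TZVP, -47.7 kcal/mol at ωB97M-V/def2-TZVP: a shift of -3.1 kcal/mol. Among the 119 steps counted for this class, the median shift is -3.3 kcal/mol and eight of ten fall between -3.9 kcal/mol and -3.0 kcal/mol; among those counted, this step lies inside that span. As to a further step of the class, take 3.3 kcal/mol off its reaction energy at M06-2X/def2-TZVP to estimate the one at ωB97M-V/def2-TZVP; 0.6 kcal/mol is the margin, that span's farthest reach from its median; what the margin covers is the shift's spread among the counted steps, not the error of either level. For this step the rule yields -44.6 kcal/mol less 3.3 kcal/mol, that is -47.9 kcal/mol; the value computed at ωB97M-V/def2-TZVP is -47.7 kcal/mol, 0.2 kcal/mol away, inside the margin; taken over unchanged, the value at M06-2X/def2-TZVP would lie 3.1 kcal/mol from the one at ωB97M-V/def2-TZVP.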